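The reactant `[cH:1]1cc[o:5][cH:2]1` is a five-membered ring of four carbons and one oxygen, drawn without formal charges. C2 is bonded to the ring oxygen O5, to the neighbouring ring carbon C1 and to the hydrogen H2. C1 carries a hydrogen of its own and is joined on its other side to a further ring carbon. In the product `[C-:2]1=[O+:5]C=C[CH2:1]1` the ring is still there, and the former H2 now sits on C1, which has become a methylene carbon. C2 is left with two neighbours and a formal negative charge, and O5 bears a formal positive charge. With labels the step reads `c1c[cH:1][cH:2][o:5]1>>C1=C[CH2:1][C-:2]=[O+:5]1`.

The drawn structures fix which bonds must change. C2-H2 breaks. C1-H2 forms. C2-C1 drops to a single bond, and O5-C2 rises to a double bond. The hydrogen passes between two carbons that are bonded to each other. At the saddle point C1, C2 and H2 form a three-membered ring of reacting atoms, and O5 lies outside it, attached to C2 through a bond that changes as well.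

The saddle point and the minima on both sides were optimised at B3LYP-D3(BJ)/def2-SVP in the gas phase. Every other level enters as a single point on those structures. How high is the barrier for this hydrogen shift? How far apart do the values stand when the level is exchanged and the structures are kept? An energy needs its convention: barriers are counted from the minimum at the reactant end of the path; unless something else is named they are given in electronic energy, in the gas phase, at B3LYP-D3(BJ)/def2-SVP.

For the climb to the saddle point, keeping the structures of the saddle point and of the minima on both sides as B3LYP-D3(BJ)/def2-SVP gave them, the barrier in electronic energy above the minimum at the reactant end of the path in the gas phase is 71.3 kcal/mol at B3LYP-D3(BJ)/def2-SVP, 71.3 kcal/mol at B3LYP/def2-SVP, 69.0 kcal/mol at M06-2X/def2-TZVP and 67.2 kcal/mol at ωB97M-V/def2-TZVP.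

The energy of the product against the reactant is a separate question, taken in the same order of levels. At the level of the optimisation the calculation finds a reaction energy of 60.6 kcal/mol in electronic energy between the minima at the two ends of the path at B3LYP-D3(BJ)/def2-SVP in the gas phase. Leaving out the dispersion term yields a reaction energy of 60.6 kcal/mol in electronic energy between the minima at the two ends of the path at B3LYP/def2-SVP//B3LYP-D3(BJ)/def2-SVP in the gas phase. Next comes a reaction energy of 58.8 kcal/mol in electronic energy between the minima at the two ends of the path at M06-2X/def2-TZVP//B3LYP-D3(BJ)/def2-SVP in the gas phase. The remaining level has a reaction energy of 56.1 kcal/mol in electronic energy between the minima at the two ends of the path at ωB97M-V/def2-TZVP//B3LYP-D3(BJ)/def2-SVP in the gas phase.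

What remains is the shift of the barrier against the level of the optimisation. As for the dispersion term, at B3LYP-D3(BJ)/def2-SVP, in electronic energy, the D3(BJ) dispersion term moves the barrier, counted from the minimum at the reactant end of the path, by 0.0 kcal/mol, which counts as about the same. Set against B3LYP-D3(BJ)/def2-SVP, M06-2X/def2-TZVP//B3LYP-D3(BJ)/def2-SVP lowers the barrier, counted from the minimum at the reactant end of the path, by 2.4 kcal/mol, both in electronic energy in the gas phase. Set against B3LYP-D3(BJ)/def2-SVP, ωB97M-V/def2-TZVP//B3LYP-D3(BJ)/def2-SVP lowers the barrier, counted from the minimum at the reactant end of the path, by 4.2 kcal/mol, both in electronic energy in the gas phase.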